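`C/[C:8](=[NH+:4]/[CH2-:9])[CH2:6]C`

Let us put the bonds on the board and begin with those that have to be made and broken. C9-H6 forms. C6-H6 breaks. That is the whole of the traffic in drawn sigma bonds: one hydrogen, H6, leaves one carbon and arrives at another.

Now the structures. Our reactant is `C/[C:8](=[NH+:4]/[CH2-:9])[CH2:6]C`. N4 carries the formal positive charge and is drawn with a double bond to C8; C9 is the terminal methylene carbon on N4 and carries the formal negative charge. C8 bears a methyl group and also C6, and C6 holds H6 and a methyl group of its own. The product is `C/[C:8]([NH:4][CH3:9])=[CH:6]/C`. There both formal charges are gone, C9 has become a methyl carbon on N4, and the double bond is drawn between C8 and C6. C8-C6 rises to a double bond and C8-N4 drops to a single bond, as the two drawings show.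

We count the atoms that take part: C9, N4, C8, C6 and H6. H6 bridges the two ends of a chain of four heavy atoms, so the reacting atoms at the transition state close a ring of five.

What do we want to know? Where do H6 and its two carbons stand at the reactant end of the stretch in which the bonds change, and where at the product end? Where on that stretch does the transition state lie? Do the two bonds to H6 change together or one after the other? And how high is the barrier?

Two conventions go up in the corner of the board. For all that concerns energies, the level is B3LYP-D3(BJ)/def2-SVP in the gas phase and the energies are given in electronic energy, unless something else is named; a barrier is counted from the minimum at the reactant end of the path. For the bonding, bond orders are Wiberg bond orders in the IAO basis.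

We walk the path from the reactant end and keep our eyes on H6 and on the gap between it and C9. The calculation gives us a point close to the start: 3% into the stretch of the path in which the bonds change, the electronic energy at B3LYP-D3(BJ)/def2-SVP in the gas phase stands at 7.5 kcal/mol above the minimum at the reactant end of the path; C9-H6 is 2.22 Å long (bond order 0.07), C6-H6 is 1.13 Å long (0.88).

The next thing to look at is the top of the path and its position. According to the calculation, the transition state lies at 56% of the stretch of the path in which the bonds change. In terms of the bonds themselves, judged by how far the bond changes have come, the transition state is central.

Then comes the question of sequence for the two bonds to H6. Here the calculation finds that along the path C6-H6 and C9-H6 change together. It also locates each bond on the stretch: C6-H6 reaches half of its change at 58% of the stretch of the path in which the bonds change, and C9-H6 reaches half of its change at 59% of that stretch.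

We move on to the product end and ask once again where H6 sits between its two carbons. The calculation places a point there: 96% into the stretch of the path in which the bonds change, the electronic energy at B3LYP-D3(BJ)/def2-SVP in the gas phase stands at -2.0 kcal/mol above the minimum at the reactant end of the path; C9-H6 is 1.11 Å long (bond order 0.89), C6-H6 is 2.06 Å long (0.06).

What remains is the height of the climb. For the path that we have walked, the calculation gives a barrier of 22.5 kcal/mol in electronic energy above the minimum at the reactant end of the path at B3LYP-D3(BJ)/def2-SVP in the gas phase. Beside it on the board we write the second value that the calculation gives, a barrier of 20.8 kcal/mol in electronic energy above the minimum at the reactant end of the path at ωB97M-V/def2-TZVP//B3LYP-D3(BJ)/def2-SVP in the gas phase.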